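The reactant end of this path holds two partners, the diazo compound `C[CH:4]=[N+:5]=[N-:8]` and the nitrile `O=S(=O)(c1ccc(Cl)cc1)[C:2]#[N:9]`. Read from left to right, the step as drawn is `C[CH:4]=[N+:5]=[N-:8].O=S(=O)(c1ccc(Cl)cc1)[C:2]#[N:9]>>C[C@@H:4]1[N:5]=[N:8][N:9]=[C:2]1S(=O)(=O)c1ccc(Cl)cc1`. The step drawn here, read from left to right, is a 1,3-dipolar cycloaddition of a diazo compound to a nitrile.

In the diazo compound, C4 carries a methyl group and one hydrogen and is double-bonded to N5; N5 bears a formal positive charge and is double-bonded to the terminal N8, which bears a formal negative charge. In the nitrile, C2 is joined to the sulfur of a sulfonyl group and triple-bonded to the terminal N9; the sulfur also carries a benzene ring that bears chlorine. Across the arrow, a ring of five atoms is drawn: C4, N5, N8, N9 and C2. Two bonds form, C4-C2 and N8-N9. C4-N5 drops to a single bond, and C2-N9 goes from a triple bond to a double bond. The sulfonyl group stays on C2 and the methyl group stays on C4.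

Now to the path. For what comes, unless something else is named, an energy here is an electronic energy at B3LYP-D3(BJ)/def2-SVP in the gas phase, and a barrier is counted from the complex of the two partners. As to the bonds, bond orders are Wiberg bond orders in the IAO basis and charges are IAO charges.

Where does the transition state lie? The transition state comes at 34% of the stretch of the path in which the bonds change. The atoms to look at there are C4 with C2 and N8 with N9, the pairs that the two new bonds join. 34% into the stretch of the path in which the bonds change, the electronic energy at B3LYP-D3(BJ)/def2-SVP in the gas phase stands at 4.8 kcal/mol above the complex of the two partners; C4-C2 is 2.03 Å long (bond order 0.39), N8-N9 is 2.56 Å long (0.18). How high is the climb to this transition state? The calculation gives a barrier in electronic energy above the complex of the two partners at B3LYP-D3(BJ)/def2-SVP in the gas phase that comes to 4.8 kcal/mol. Beside it stands a barrier in electronic energy above the complex of the two partners at ωB97M-V/def2-TZVP//B3LYP-D3(BJ)/def2-SVP in the gas phase that comes to 7.4 kcal/mol.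

How far have the two new bonds come at this point, as a pair? The two forming bonds have made 27% of their change in bond order at the transition state, on average: by that measure (under 40% early, over 60% late) it is early; where it lies on the way, in per cent of the stretch, is another measure. Which of C4-C2 and N8-N9 has come further at the transition state? At the transition state, C4-C2 is further along than N8-N9. Do the two bonds change together or one after the other? Along the path N8-N9 lags behind C4-C2. Along the path the bonds change in one stage. Where does each of them reach the middle of its change? C4-C2 reaches half of its change at 40% of the stretch of the path in which the bonds change, and N8-N9 reaches half of its change at 69% of that stretch.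

N8 and N9 are the atoms to look at next, the pair that the new bond N8-N9 joins. 74% into the stretch of the path in which the bonds change, the electronic energy at B3LYP-D3(BJ)/def2-SVP in the gas phase stands at 8.3 kcal/mol below the complex of the two partners; C4-C2 is 1.55 Å long (bond order 0.89), N8-N9 is 2.01 Å long (0.55). The point at 74% of that stretch is not the path's end: its energy stands 9.4 kcal/mol above the minimum at the product end of the path. The calculation arrives at a reaction energy of -17.7 kcal/mol in electronic energy between the minima at the two ends of the path at B3LYP-D3(BJ)/def2-SVP in the gas phase.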